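`Clc1ccc(-c2cc([CH:7]=[O:8])c(-c3ccccc3)s2)cc1.[MnH:6]<-1<-2(<-[C-]#[O+])(<-[NH:1](CC[P:4]2(C)C)CC[P:5]1(C)C)<-[C-]#[O+]`

Next to Mn6 sit the hydride H6 and the amine nitrogen N1, which carries H1, and each phosphorus arm closes a five-membered ring through the metal. The other partner is a thiophene aldehyde with a chlorophenyl group on one ring carbon and a phenyl group on another, and its carbonyl unit is C7-O8. In the product as drawn, C7 holds the former H6, O8 carries a negative charge and Mn6 carries a positive charge. The complex and the aldehyde react as follows: `Clc1ccc(-c2cc([CH:7]=[O:8])c(-c3ccccc3)s2)cc1.[MnH:6]<-1<-2(<-[C-]#[O+])(<-[NH:1](CC[P:4]2(C)C)CC[P:5]1(C)C)<-[C-]#[O+]>>[Mn+:6]<-1<-2(<-[P:5](C)(C)CC[NH:1]1CC[P:4]2(C)C)(<-[C-]#[O+])<-[C-]#[O+].Clc1ccc(-c2cc([CH2:7][O-:8])c(-c3ccccc3)s2)cc1`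

The step is the shift of a hydride from a pincer complex of manganese to a carbonyl group, as far as the ion pair. The ligands on Mn6 at the start include two carbon monoxide ligands and an amine pincer with two dimethylphosphino arms. The source of energies and structures is a neural network potential named OrbMol v2. In the drawing C7-H6 forms while Mn6-H6 breaks. The complex was taken as a singlet at all three points.

The drawing leaves several matters open. How far has H6 travelled from Mn6 when the saddle point is reached, and how near has it come to C7? Has O8 begun to meet H1 by then? Does H6 lose all contact with the metal after the step? Does H1 stay on N1? How much energy does the passage cost, and which end lies lower?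

The walk begins before the step. At the start the two molecules lie together as a single complex. Bond lengths at the start and the end are left out, as too few were checked.

At the saddle point, H6 stands between Mn6 and C7. C7-H6 stands at 1.66 Å in the transition state, and at the transition state Mn6-H6 is 1.67 Å. The angle Mn6-H6-C7 is 145° at the saddle. O8···H1 is 1.93 Å in the transition structure, and N1-H1 is 1.03 Å at the transition state. O8-C7 reads 1.24 Å in the transition structure. The pincer atoms remain on the metal. At the saddle point Mn6-N1 stands at 2.14 Å, at the saddle point Mn6-P4 comes to 2.23 Å, and the second arm follows. Mn6-P5 is 2.26 Å at the saddle.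

After the step, the aldehyde has become an alkoxide. At the end H6 still bridges to Mn6, though no bond is drawn. H1 stays on N1, and at the end it holds O8 in an ion pair, and its own move was not followed.

The energies come last. OrbMol v2 was fitted to ωB97M-V/def2-TZVPD, and a small network trained at this level on similar steps corrected its electronic energies. Zero-point energy is not part of the electronic energies, while a hydrogen moves in this step. Gas-phase electronic energy is meant, measured from the starting minimum. The passage runs through a saddle point 4.1 kcal/mol above the start. The barrier starts from a single conformer and arrangement of the partners, and a lower one may exist. End minus start is 0.3 kcal/mol, too little to call one the lower.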